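`[N-:9]=[N+:8]=[O:2].CC(C)/[CH:7]=[CH:1]/C`

Which bonds must be made and broken: O2-C7, N9-C1, O2-N8, C7-C1? You can read them off the reaction: `[N-:9]=[N+:8]=[O:2].CC(C)/[CH:7]=[CH:1]/C>>CC(C)[C@H:7]1[O:2][N:8]=[N:9][C@@H:1]1C`. The step drawn here, read from left to right, is a 1,3-dipolar cycloaddition of nitrous oxide to an alkene. What stands on the left? Nitrous oxide is a chain of three atoms, N9, N8 and O2, drawn with a formal minus charge on N9 and a formal plus charge on N8. Its partner is a trans alkene, with C7 and C1 as the two ends of the double bond. What sits on those ends? C7 bears an isopropyl group and one hydrogen; C1 bears a methyl group and one hydrogen. On the right you have one neutral molecule, a ring of five atoms running O2, N8, N9, C1, C7. O2-C7 is a new bond, and so is N9-C1. O2-N8 drops to a single bond, and C7-C1 drops to a single bond. The product is drawn with stereocentres at C7 and C1. One set of geometries, optimised at B3LYP-D3(BJ)/def2-SVP, serves both levels; the comparison is of electronic energies in the gas phase; a reaction energy is the difference between the separate, relaxed molecules of the two sides. This step's reaction energy is -10.4 kcal/mol at B3LYP-D3(BJ)/def2-SVP and -15.0 kcal/mol at ωB97M-V/def2-TZVP: a shift of -4.6 kcal/mol. In this class, with 284 steps counted, the shift has its median at -4.8 kcal/mol; -6.0 kcal/mol to -3.9 kcal/mol holds eight of ten; this step, one of those counted, lies inside that span. For a further step of this class, the class's rule gives that step's reaction energy at ωB97M-V/def2-TZVP as the one at B3LYP-D3(BJ)/def2-SVP less 4.8 kcal/mol, give or take 1.2 kcal/mol, that span's farthest reach from its median; the margin tells how well the one level can stand in for the other in this class, not how accurate either is. This step by the rule: -10.4 kcal/mol less 4.8 kcal/mol comes to -15.2 kcal/mol, where ωB97M-V/def2-TZVP gives -15.0 kcal/mol, a gap of 0.2 kcal/mol, inside the margin; taken over unchanged, the value at B3LYP-D3(BJ)/def2-SVP would lie 4.6 kcal/mol from the one at ωB97M-V/def2-TZVP.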